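`C[N+:1]([B-:4](F)(F)[CH2:7][C:6](c1cccc(C#N)c1)=[CH2:3])=[CH2:5]>>C[N:1]([B:4](F)F)[CH2:5][CH2:3][C:6](c1cccc(C#N)c1)=[CH2:7]`

`C[N+:1]([B-:4](F)(F)[CH2:7][C:6](c1ccccc1)=[CH2:3])=[CH2:5]>>C[N:1]([B:4](F)F)[CH2:5][CH2:3][C:6](c1ccccc1)=[CH2:7]`

As drawn, from left to right, either reaction is a transfer of the allyl group from boron to the imine carbon within the adduct of an allylborane with an imine, over a ring of six, giving an aminoborane.

Same in both the 3-cyanophenyl member and the phenyl member: the whole reacting frame. N1 carries a methyl group and a positive formal charge, and it is double-bonded to the methylene carbon C5. N1 is also bonded to B4, which carries two fluorines, a negative formal charge and the methylene carbon C7. From C7 the chain runs to C6, and C6 is double-bonded to the terminal methylene carbon C3. In both reactions C3-C5 forms and C7-B4 breaks. In the same step, C3-C6 drops to a single bond, C6-C7 rises to a double bond and N1-C5 drops to a single bond. The one group that is changed stands on C6, the atom next to both C3 and C7; C6 itself forms and breaks no bond as drawn. In the 3-cyanophenyl member that group is a benzene ring with a cyano group meta to the ring carbon bonded to C6. In the phenyl member it is the plain ring, with a hydrogen at that position. Now the products, both neutral at every atom: N1 is bonded to the methyl group, C5 and B4, and B4 keeps its two fluorines. C5 is joined to C3, and C6 keeps its ring and ends in the methylene carbon C7.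

The geometries come from B3LYP-D3(BJ)/def2-SVP for both kinds of energy, the harmonic frequencies from the same level; gaps of 1.0 kcal/mol or less are left uncalled; all barriers here come from one level, B3LYP-D3(BJ)/def2-SVP, in the gas phase; both members' barriers are counted from the reactant at its lowest located minimum; the free energies are for 298.15 K, each molecule taken as an ideal gas at 1 atm. Each member's transition state is a boat; the chair paths are not compared here. In electronic energy, the 3-cyanophenyl member has a barrier of 13.6 kcal/mol and the phenyl member one of 12.0 kcal/mol; between the two lies a gap of 1.6 kcal/mol, the phenyl member being the lower. In free energy the barrier is 14.8 kcal/mol for the 3-cyanophenyl member and 13.2 kcal/mol for the phenyl member; the phenyl member's is the lower by 1.6 kcal/mol. Going from electronic energy to free energy, the barrier of the 3-cyanophenyl member moves by +1.2 kcal/mol, that of the phenyl member by +1.2 kcal/mol; the gap, the phenyl member's barrier less the 3-cyanophenyl member's, stays at -1.6 kcal/mol: unchanged to the tenth. Across 101 counted pairs of 97 reactions in this class, a barrier's move has a median size of 1.6 kcal/mol, a gap's move one of 0.3 kcal/mol, and eight of ten gaps move by no more than 0.7 kcal/mol; among the 71 pairs with a called gap in electronic energy the order is the same in free energy for 64, the other way round for none and too close to call for 7; this pair is among those counted. Should a further pair of this class come up, what the gap is in electronic energy serves as the estimate in free energy, and eight of ten stay within 0.7 kcal/mol of that; against a gap's 0.3 kcal/mol, a barrier's own median move is 1.6 kcal/mol: twice as much or more; these numbers leave aside how near the harmonic treatment comes to the truth. The gap of this pair moves by 0.0 kcal/mol, which lies within the 0.7 kcal/mol that covers eight cases of ten; the order of the two holds, with the phenyl member the lower in electronic energy as in free energy.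

How often such an estimate holds was counted on some computed cases of the class; for further cases it may hold less often.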